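Problem. For `N#C[CH:7]=[CH2:9].C[CH2:5][CH3:1]>>C[CH:5]=[CH2:1].N#C[CH2:7][CH3:9]`, how high is the barrier, and how long are the four forming and breaking bonds to hydrogen, H5-C7, H1-C9, C5-H5 and C1-H1, at the transition state? The convention of the answer is this: unless something else is named, an energy here is an electronic energy at B3LYP-D3/TZVP in the gas phase, and a barrier is counted from the separate reactants, each as the data set optimised it on its own. Bond orders and charges are ours, at B3LYP-D3(BJ)/def2-SVP on the geometries of the RGD1 data set; the energies are that set's own, at B3LYP-D3/TZVP; the set assigned the saddle point to this reaction with a trained classifier, and it reports no path followed from it at a DFT level.

Solution. Read the structures as drawn. The reactant `C[CH2:5][CH3:1]` carries H5 on its middle carbon C5 and H1 on a methyl carbon C1. The reactant `[CH2:9]=[CH:7]C#N` has a double bond between C7, which bears the cyano group, and the methylene end C9. In the products `[CH2:1]=[CH:5]C` and `[CH3:9][CH2:7]C#N` both hydrogens sit on the other molecule. Four bonds to hydrogen therefore change: H5-C7 forms, H1-C9 forms, C5-H5 breaks and C1-H1 breaks. Between the same two pictures C5-C1 rises to a double bond and C7-C9 drops to a single bond. The atoms C5, H5, C7, C9, H1 and C1 make up a ring of six at the saddle point.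

Three questions remain: how high the ring lies, how the two sides compare in energy, and how evenly the two hydrogens are shared.

What would one expect from the structures alone? The forecaster reasoned that the bonds to hydrogen in a plain alkane are strong, and that loosening two of them should cost much energy. It reasoned that the new bonds would repay only part of this cost at the saddle point. The forecaster thought that one double bond is traded for another, so the barrier should show the intrinsic cost of the double transfer. On the geometry, the forecaster argued that the cyano group makes the alkene hungry for hydride-like hydrogen. It reasoned that the terminal carbon should take its hydrogen more readily, and that negative character growing on the neighbouring carbon would be steadied by the cyano group. The contact at the methylene end was therefore expected to be the tighter one, and the contact next to the cyano group was expected to be the more stretched one.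

Now the energies. The calculation gives a barrier in electronic energy at B3LYP-D3/TZVP in the gas phase (above the separate reactants, each as the data set optimised it on its own) that comes to 44.1 kcal/mol. On the barrier: the blind forecast of 58.0 kcal/mol for the barrier in electronic energy at B3LYP-D3/TZVP in the gas phase (above the separate reactants, each as the data set optimised it on its own) lies 13.9 kcal/mol over the calculated value. For the balance of the two sides the calculation gives a -1.1 kcal/mol reaction energy in electronic energy at B3LYP-D3/TZVP in the gas phase (between the molecules of the two sides, each as the data set optimised it on its own). The back reaction has a 45.1 kcal/mol reverse barrier in electronic energy at B3LYP-D3/TZVP in the gas phase (above the separate products, each as the data set optimised it on its own).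

Next the geometry of the ring. For the two new bonds the calculation finds that H5-C7 at the transition state, 1.49 Å, is longer than H1-C9, 1.29 Å. On the bond at the carbon with the cyano group: the blind forecast of 1.55 Å for H5-C7 at the transition state is 0.06 Å longer than the calculated value and counts as a hit. On the bond at the methylene end: the forecast of 1.40 Å for H1-C9 is 0.11 Å longer than the calculated value and counts as a hit. For the two breaking bonds the calculation finds that C5-H5 at the transition state, 1.29 Å, is shorter than C1-H1, 1.46 Å.

How far has each bond changed at the saddle point? A word on the quantities used: bond orders are Wiberg bond orders in the IAO basis and charges are IAO charges, at B3LYP-D3(BJ)/def2-SVP on the data set's geometries. On the forming pair: H5-C7 has made 39% of its change in bond order at the transition state, and H1-C9 has made 59% of its change in bond order. On the breaking pair: C5-H5 has made 42% of its change in bond order, and C1-H1 has made 60% of its change in bond order. Within the forming pair, at the transition state, H5-C7 is less advanced than H1-C9; within the breaking pair, at the transition state, C5-H5 is less advanced than C1-H1. The carbon skeleton of the ring shows C5-C1 with a bond order of 1.32 at the transition state and C7-C9 with a bond order of 1.27. For the ring as a whole the calculation gives a synchronicity of 0.87 at the transition state, and on average the four forming and breaking bonds stand at 50% of their change in bond order at the transition state. On where the saddle point stands between the two sides: this is a central transition state.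

In short: a barrier of 44.1 kcal/mol in electronic energy at B3LYP-D3/TZVP in the gas phase (above the separate reactants, each as the data set optimised it on its own); H5-C7 at 1.49 Å and H1-C9 at 1.29 Å and C5-H5 at 1.29 Å and C1-H1 at 1.46 Å at the transition state.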